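`Cl[C:7]1=[CH:9]C[CH:1]=[CH:6]1.C[CH:3]=[O:8]>>C[C@H:3]1[C@@H:9]2C[C@@H:1]([CH:6]=[C:7]2Cl)[O:8]1`

`Cl[C:7]1=[CH:9]C[CH:1]=[CH:6]1.FC(F)(F)[CH:3]=[O:8]>>FC(F)(F)[C@@H:3]1[C@H:9]2C[C@H:1]([CH:6]=[C:7]2Cl)[O:8]1`

Each of the two reactions drawn here, read from left to right, is a hetero-Diels-Alder reaction of a diene with a heterodienophile.

The single change between the two structures is the group on C3: the methyl member carries a methyl group there, the trifluoromethyl member a trifluoromethyl group. The heterodienophile is acetaldehyde in the methyl member and trifluoroacetaldehyde in the trifluoromethyl member; in each, C3 is the carbonyl carbon and O8 the carbonyl oxygen. The diene in both members is the same chlorocyclopentadiene, a five-membered ring with double bonds at C9-C7 and C6-C1, chlorine on C7, and a methylene carbon linking C9 to C1. The ends of the diene are C9 and C1. In both members two bonds form, C9-C3 and C1-O8, and no bond breaks. C9-C7, C6-C1 and C3-O8 each drop to a single bond, and C7-C6 rises to a double bond. The varied group stands on C3 itself, a reacting atom that gains the new bond to C9. Each product is a bicyclic ether: the methylene carbon bridges C9 and C1, a six-membered ring runs through C3, C9, C7, C6, C1 and O8, and the chlorine stays on C7.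

The zero of both barriers is the separated molecules; at 1.0 kcal/mol or less a gap counts as too close to call; every barrier below is an electronic energy in the gas phase; no structure is optimised anew for either level: the geometries are those of B3LYP-D3(BJ)/def2-SVP.

The methyl member's barrier stands at 16.1 kcal/mol and the trifluoromethyl member's at 6.1 kcal/mol at B3LYP-D3(BJ)/def2-SVP; the trifluoromethyl member's is the lower by 10.0 kcal/mol.

The methyl member comes to a barrier of 20.2 kcal/mol at B3LYP-D3(BJ)/def2-TZVP, the trifluoromethyl member to one of 11.1 kcal/mol; the gap is 9.1 kcal/mol, and the lower barrier is the trifluoromethyl member's.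

Going from B3LYP-D3(BJ)/def2-SVP to B3LYP-D3(BJ)/def2-TZVP, the barrier of the methyl member moves by +4.1 kcal/mol, that of the trifluoromethyl member by +5.0 kcal/mol; the trifluoromethyl member's barrier less the methyl member's makes a gap of -10.0 kcal/mol before the change and of -9.1 kcal/mol after, a move of 0.9 kcal/mol.

Across 509 counted pairs of 516 reactions in this class, by size, the median move is 3.8 kcal/mol for a barrier and 0.3 kcal/mol for a gap, and eight gaps of ten move by 0.9 kcal/mol or less; where the gap is called at B3LYP-D3(BJ)/def2-SVP, in 357 pairs, the order holds at B3LYP-D3(BJ)/def2-TZVP in 334, turns in 1 and is too close to call in 22; this pair is one of those counted.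

As for a further pair of this class, take the gap at B3LYP-D3(BJ)/def2-SVP as the estimate of the gap at B3LYP-D3(BJ)/def2-TZVP, usually to within 0.9 kcal/mol; the barriers themselves move at least twice as far: 3.8 kcal/mol in the median against 0.3 kcal/mol; the 0.9 kcal/mol comes from the spread of the gaps' moves and holds nothing of the error of either level.

For this pair the gap's move is 0.9 kcal/mol: within the 0.9 kcal/mol of eight in ten; the order of the two holds, with the trifluoromethyl member the lower at B3LYP-D3(BJ)/def2-SVP as at B3LYP-D3(BJ)/def2-TZVP.

How often such an estimate holds was counted on some computed cases of the class; for further cases it may hold less often.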